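As drawn, the starting material `CC[C@@:3]1(c2ccccc2F)[CH2:8][C:6](=O)[O:2]1` is a four-membered lactone. C3 carries an ethyl group and an aryl ring with fluorine on the carbon next to the point of attachment. C3 is also bonded to the ring oxygen O2 and to the methylene carbon C8. C8 sits between C3 and the carbonyl carbon C6, and C6 is bonded to O2.

Two cuts across the ring are open to this molecule. The loss of a ketene goes `CC[C@:3]1(c2ccccc2F)[CH2:8][C:6](=O)[O:2]1>>CC[C:3](c1ccccc1F)=[O:2].O=[C:6]=[CH2:8]`. Here C8-C3 and O2-C6 break, while C3-O2 and C8-C6 each rise to a double bond. The fragments are the ketone `CCC(=O)c1ccccc1F` and ketene, `C=C=O`. The loss of carbon dioxide goes `CC[C@@:3]1(c2ccccc2F)[CH2:8][C:6](=O)[O:2]1>>CC[C:3](c1ccccc1F)=[CH2:8].O=[C:6]=[O:2]`. Here C8-C6 and C3-O2 break, while C8-C3 and O2-C6 each rise to a double bond. The fragments are the alkene `C=C(CC)c1ccccc1F` and carbon dioxide, `O=C=O`. The lactones drawn for the two paths are mirror images, and either enantiomer can take either path.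

The forecaster reasoned that stretching C3-O2 would put cationic character on C3 and carboxylate character on O2. It expected the aryl ring and the ethyl group on C3 to support that positive charge. The forecaster thought that the second oxygen would support the carboxylate end. It expected strongly favourable products from this cut, and it reasoned that they would pull the barrier down. For the ketene cut the forecaster expected a poorly supported methylene end at C8 and a costly break of the ester bond O2-C6. The forecaster judged that ketene would be a high-energy fragment. The forecaster thought that the aryl ring would help little, since C3 would become a carbonyl carbon. The forecaster expected that the carbon dioxide path would have the lower barrier, and it guessed a size for the gap.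

Unless something else is named, an energy here is an electronic energy at ωB97M-V/def2-TZVP on geometries from B3LYP-D3(BJ)/def2-SVP in the gas phase, and a barrier is counted from the reactant at its lowest located minimum. The blind forecast that the loss of carbon dioxide path would have the lower barrier holds: the barrier in electronic energy above the reactant at its lowest located minimum at ωB97M-V/def2-TZVP//B3LYP-D3(BJ)/def2-SVP in the gas phase on the loss of a ketene path, 56.2 kcal/mol, is higher than that on the loss of carbon dioxide path, 40.7 kcal/mol. The blind forecast of 15.0 kcal/mol for the gap by which the loss of carbon dioxide path would lie below the other, both barriers taken in electronic energy above the reactant at its lowest located minimum at ωB97M-V/def2-TZVP//B3LYP-D3(BJ)/def2-SVP in the gas phase, came out 0.5 kcal/mol too small, which counts as a hit.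

Next come the two saddle points themselves. By bond order is meant the Wiberg bond order in the IAO basis, at B3LYP-D3(BJ)/def2-SVP. On the ketene path the optimised structure shows 2.40 Å for C8-C3 and 1.60 Å for O2-C6 at the transition state of the loss of a ketene path. At that structure, C8-C3 has covered 69% of the way to its product bond order, and O2-C6 has covered 40% of the way to its product bond order. At the transition state of the loss of a ketene path, O2-C6 is less advanced than C8-C3.

On the carbon dioxide path the transition state has 1.72 Å for C8-C6 and 2.23 Å for C3-O2 at the transition state of the loss of carbon dioxide path. Here C8-C6 has covered 33% of the way to its product bond order, and C3-O2 has covered 82% of the way to its product bond order. At the transition state of the loss of carbon dioxide path, C8-C6 is less advanced than C3-O2. As for where the saddle point stands along each path, the transition state is central in both paths.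

With both structures in view, the loss of carbon dioxide path is favoured over the loss of a ketene path, of the paths computed. In numbers, the barrier in electronic energy above the reactant at its lowest located minimum at ωB97M-V/def2-TZVP//B3LYP-D3(BJ)/def2-SVP in the gas phase of the loss of a ketene path lies 15.5 kcal/mol above that of the loss of carbon dioxide path.

Now the fragments at the end of each path. For the two sets of separated products, the reaction energy in electronic energy between the separate, relaxed molecules of the two sides at ωB97M-V/def2-TZVP//B3LYP-D3(BJ)/def2-SVP in the gas phase on the loss of carbon dioxide path, -5.0 kcal/mol, is lower than that on the loss of a ketene path, 29.3 kcal/mol. The same structures carry a second pair of barriers as well: the barrier in electronic energy above the reactant at its lowest located minimum at B3LYP-D3(BJ)/def2-SVP in the gas phase on the loss of carbon dioxide path, 35.1 kcal/mol, is lower than that on the loss of a ketene path, 49.3 kcal/mol.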